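`Cc1ccc(/[CH:3]=[CH:9]\[CH2:6][O:5][CH:1]=[CH2:4])cc1`

Bonds to keep straight: C4-C3 forms and O5-C6 breaks. That is all the making and breaking there is; the other four bonds of the reacting set only change their order. As drawn, C1-O5 rises to a double bond and C6-C9 rises to a double bond, while C4-C1 drops to a single bond and C9-C3 drops to a single bond.

The starting material is `Cc1ccc(/[CH:3]=[CH:9]\[CH2:6][O:5][CH:1]=[CH2:4])cc1`. C3 carries the tolyl ring and is doubly bonded to C9; C9 is joined to the methylene C6, which hangs on O5; O5 carries the vinyl group made of C1 and C4. The product is `Cc1ccc([C@H:3]([CH2:4][CH:1]=[O:5])[CH:9]=[CH2:6])cc1`: C3 is now a stereocentre bearing the tolyl ring, the C4 methylene with its aldehyde end, and the new vinyl group of C9 and C6. At the saddle point the reacting atoms form a ring of six atoms, and its shape is a chair. The geometries come from B3LYP-D3(BJ)/def2-SVP in the gas phase; each of the other levels is a single point on those structures.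

Questions for later me: how high is the climb to this saddle point, and how does the number differ when another level is named beside it?

Convention before any energy: barriers are counted from the reactant at its lowest located minimum; unless something else is named they are given in electronic energy, in the gas phase, at B3LYP-D3(BJ)/def2-SVP.

Shifts before barriers, taking the levels by name. Starting with the Minnesota one, in electronic energy in the gas phase, the change from B3LYP-D3(BJ)/def2-SVP to M06-2X/def2-TZVP//B3LYP-D3(BJ)/def2-SVP raises the barrier, counted from the reactant at its lowest located minimum, by 6.8 kcal/mol. Next, on the same triple-zeta basis, in electronic energy in the gas phase, the change from B3LYP-D3(BJ)/def2-SVP to ωB97M-V/def2-TZVP//B3LYP-D3(BJ)/def2-SVP raises the barrier, counted from the reactant at its lowest located minimum, by 5.6 kcal/mol. Then, in electronic energy in the gas phase, the change from B3LYP-D3(BJ)/def2-SVP to ωB97X-D/def2-SVP//B3LYP-D3(BJ)/def2-SVP raises the barrier, counted from the reactant at its lowest located minimum, by 7.4 kcal/mol.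

Now the barriers themselves, same order of levels: on the geometries optimised at B3LYP-D3(BJ)/def2-SVP, the saddle point's and those of the minima on both sides, the barrier in electronic energy above the reactant at its lowest located minimum in the gas phase comes to 30.3 kcal/mol at B3LYP-D3(BJ)/def2-SVP, 37.1 kcal/mol at M06-2X/def2-TZVP, 35.9 kcal/mol at ωB97M-V/def2-TZVP and 37.6 kcal/mol at ωB97X-D/def2-SVP.

What does the step give back once the aldehyde is there? At the geometry's own level the calculation finds a reaction energy of -11.9 kcal/mol in electronic energy between the separate, relaxed molecules of the two sides at B3LYP-D3(BJ)/def2-SVP in the gas phase. The single points yield a reaction energy of -11.3 kcal/mol in electronic energy between the separate, relaxed molecules of the two sides at M06-2X/def2-TZVP//B3LYP-D3(BJ)/def2-SVP in the gas phase. Beside it stands a reaction energy of -13.9 kcal/mol in electronic energy between the separate, relaxed molecules of the two sides at ωB97M-V/def2-TZVP//B3LYP-D3(BJ)/def2-SVP in the gas phase. To close the set, I note a reaction energy of -14.6 kcal/mol in electronic energy between the separate, relaxed molecules of the two sides at ωB97X-D/def2-SVP//B3LYP-D3(BJ)/def2-SVP in the gas phase.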